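`C[C:2](C)=[S+:7][O-:5].CC/[CH:3]=[CH:6]/C=O`

The bonds to be made are C2-C3 and O5-C6, in `C[C:2](C)=[S+:7][O-:5].CC/[CH:3]=[CH:6]/C=O>>CC[C@H:3]1[C:2](C)(C)[S:7][O:5][C@@H:6]1C=O`.

As drawn, from left to right, this step is a 1,3-dipolar cycloaddition of a sulfine (a thiocarbonyl oxide) to an alkene.

Which bonds are lost? The drawing shows none breaking outright. C2-S7 drops to a single bond, and C3-C6 drops to a single bond.

What enters on the left? The sulfine is a chain of three atoms with S7 in the middle, and C2 and O5 are its two ends. S7 bears the formal positive charge and O5 the formal negative charge. C2 carries two methyl groups. In the alkene, C3 carries an ethyl group and a hydrogen, and C6 carries a formyl group and a hydrogen. The ethyl and formyl groups stand trans across C3-C6 as drawn.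

What stands on the right? There is one molecule, with no formal charge on any atom and a saturated ring of five atoms: C2, C3, C6, O5 and S7.

What sits on that ring? The ethyl group on C3 and the formyl group on C6 stand on two stereocentres as drawn. C2, with its two methyl groups, is no stereocentre.

The comparison is of electronic energies in the gas phase; reaction energies are differences between the separate, relaxed molecules of the two sides; one set of geometries, optimised at B3LYP-D3(BJ)/def2-SVP, serves both levels. This step's reaction energy is -32.5 kcal/mol at B3LYP-D3(BJ)/def2-SVP and -26.4 kcal/mol at ωB97M-V/def2-TZVP; that is a shift of +6.1 kcal/mol. Over 512 counted steps of this class, the shift has its median at +8.1 kcal/mol; +6.5 kcal/mol to +9.6 kcal/mol holds eight of ten; this step is among those counted and lies under that span. For a further step in this class, add 8.1 kcal/mol to the value at B3LYP-D3(BJ)/def2-SVP, and the result estimates its reaction energy at ωB97M-V/def2-TZVP, allowing 1.6 kcal/mol, as far as that span reaches from the median; it is the shift's spread that the margin measures: how near either level comes to the true value is another matter. Applied to this step, the rule turns -32.5 kcal/mol into -24.4 kcal/mol (plus 8.1 kcal/mol), against -26.4 kcal/mol at ωB97M-V/def2-TZVP; the difference, 2.0 kcal/mol, is outside the margin.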